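`C[N+:3](C)(C)[N-:1][C:7](=[O:6])[c:8]1cccnc1`

Bonds to sort out here: C8-N1, C8-C7 and N1-N3, all in `C[N+:3](C)(C)[N-:1][C:7](=[O:6])[c:8]1cccnc1>>C[N:3](C)C.c1cnc[c:8]([N:1]=[C:7]=[O:6])c1`. The step drawn here, read from left to right, is a Curtius-type rearrangement of an N-acyl aminimide, the carbon group passing from the acyl carbon to nitrogen as the tertiary amine leaves.

Left side: one molecule, the aminimide. N3 carries three methyl groups and a formal plus charge. N1, bonded to N3, carries a formal minus charge and no hydrogen. N1 is also joined to the acyl carbon C7, which has a double bond to O6 and a single bond to C8. C8 belongs to a six-membered pyridine ring, and one ring carbon stands between C8 and the ring nitrogen.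

Right side: two neutral molecules. One is trimethylamine, with N3 holding its three methyl groups. The other is pyridyl isocyanate: N1 is now on the ring at C8, and C7 stands between N1 and O6 with a double bond to each.

Bond by bond, for later: C8-N1 forms, a new link between the ring carbon and nitrogen. C8-C7 breaks, and C7 has no bond to the ring any more. N1-N3 breaks, and N3 ends up in the free amine. C7-N1 rises to a double bond. The formal plus and minus charges of the left side have no counterpart on the right.

All energies are electronic energies in the gas phase; one set of geometries, optimised at B3LYP-D3(BJ)/def2-SVP, serves both levels; a reaction energy is the difference between the separate, relaxed molecules of the two sides. At B3LYP/def2-SVP this step's reaction energy is -25.0 kcal/mol; at B3LYP-D3(BJ)/def2-SVP it is -17.4 kcal/mol: the reaction energy shifts by +7.6 kcal/mol. Over 33 counted steps of this class, the shift has its median at +7.6 kcal/mol; +7.3 kcal/mol to +8.0 kcal/mol holds eight of ten; this step is among those counted and lies inside that span. As to a further step of the class, its reaction energy at B3LYP/def2-SVP plus 7.6 kcal/mol stands for the one at B3LYP-D3(BJ)/def2-SVP; 0.4 kcal/mol is the margin, that span's farthest reach from its median; that margin is on the change of level alone. Worked on this step, -25.0 kcal/mol plus 7.6 kcal/mol makes -17.4 kcal/mol: the value at B3LYP-D3(BJ)/def2-SVP, to the tenth; if the 7.6 kcal/mol is left out, the gap comes to 7.6 kcal/mol.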